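Question: in the step `[H]/[N:7]=[C:6](\C)CC.N[CH:5]([OH:1])[CH3:9]>>N[CH:5]=[O:1].CC[C:6](C)([NH2:7])[CH3:9]`, which bonds change between which atoms, and what barrier does the calculation give for it?

In the imine, C6 carries a methyl group and an ethyl group, and its double bond runs to N7, which carries one hydrogen. The partner is an amino alcohol: C5 carries an amino group, one hydrogen, the methyl carbon C9 and the oxygen O1, and O1 carries the hydroxyl hydrogen H1. Neither molecule contains a ring as drawn, and neither bears a formal charge. Its class: steps of two public data sets, computed anew, in which bonds between the same elements form, break and change their order in the same pattern.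

The answer begins at C5, the carbon that holds the methyl group that leaves. C5-C9 breaks and C9-C6 forms: the methyl group C9, with its three hydrogens, passes from C5 to C6, and C6 now bears two methyl groups and the ethyl group in the primary amine. O1-H1 breaks and H1-N7 forms: H1 passes from the oxygen to the nitrogen, and N7 now bears two hydrogens as an amino group. C5-O1 rises to a double bond, which makes C5 the carbonyl carbon of formamide, and C6-N7 drops to a single bond. The amino group and the hydrogen on C5 stay in place, as do the ethyl group and the original methyl group on C6. At the saddle point the reacting atoms form a ring of six atoms, running C5, O1, H1, N7, C6, C9 and back to C5.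

The geometries come from B3LYP-D3(BJ)/def2-SVP; the barriers, electronic energies in the gas phase, count from the separated molecules. 58.0 kcal/mol at B3LYP/def2-SVP, 49.9 kcal/mol at B3LYP-D3(BJ)/def2-SVP: this step's barrier moves by -8.1 kcal/mol between the two. Among the 130 steps of its class computed alike the median move is -6.7 kcal/mol; between -8.1 kcal/mol and -5.5 kcal/mol lie eight of ten: this step lies at the lower edge of that span. What to allow for on a next step of this class computed alike: 1.4 kcal/mol around the barrier at B3LYP/def2-SVP with the class's median added, as in eight of ten or more of these steps. For this step too the sum came within the allowance: 51.3 kcal/mol, 1.4 kcal/mol from its barrier at B3LYP-D3(BJ)/def2-SVP; without the median added the miss is 8.1 kcal/mol; this step is one of the 130 steps counted.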